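Notes on one step, as drawn: `C[C:8](C[CH:9]=[C:2](C)C)=[C:4]=N>>[H]/N=[C:4]1\[C:8]2(C)C[CH:9]2[C:2]1(C)C`.

The forecaster thought of an intramolecular cycloaddition on seeing these structures: the ketenimine unit adding across the alkene. Reading the drawing for myself, C8 carries a methyl group and is double-bonded to C4, and C4 is double-bonded to the nitrogen. A single methylene links C8 to C9. C9 is double-bonded to C2, which carries two methyl groups. Two new bonds form, C8-C9 and C2-C4. C8-C4 drops to a single bond, and C2-C9 drops to a single bond. That closes a four-membered ring of C2, C4, C8 and C9, and the methylene makes a three-membered ring fused to it at C8 and C9. The nitrogen ends up as an imine outside the rings.

The forecaster pictured a concerted path with one new bond well ahead of the other. It reasoned that C4 should be the electrophilic site and, probably mistakenly, that C2 should be the more nucleophilic end of the alkene; that end is normally the less substituted carbon, here C9. The forecaster's premise would make C2-C4 the more advanced bond, with C8-C9 trailing it. The forecaster thought the single methylene tether would force a tight approach. The forecaster argued that the cycloaddition should be thermally forbidden in its suprafacial sense. Orbital symmetry and the tense fused product should both raise the barrier over that of ordinary ketenimine cycloadditions. The forecaster concluded that the transition state would be late, resembling the product with both new bonds advanced. The forecaster guessed a distance for each new bond and a figure for the barrier, and it reasoned that C2-C4 would be the shorter.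

Now to the calculation. The level is ωB97M-V/def2-TZVP//B3LYP-D3(BJ)/def2-SVP in the gas phase and the energies are given in electronic energy, unless something else is named; a barrier is counted from the minimum at the reactant end of the path.

How high is the climb from the open chain to the fused rings? The calculation finds a barrier in electronic energy above the minimum at the reactant end of the path at ωB97M-V/def2-TZVP//B3LYP-D3(BJ)/def2-SVP in the gas phase that comes to 39.9 kcal/mol. The blind forecast of 38.0 kcal/mol for the barrier in electronic energy above the minimum at the reactant end of the path at ωB97M-V/def2-TZVP//B3LYP-D3(BJ)/def2-SVP in the gas phase came out 1.9 kcal/mol too low, which counts as a hit.

What about the far end of the path? Next comes a reaction energy in electronic energy between the minima at the two ends of the path at ωB97M-V/def2-TZVP//B3LYP-D3(BJ)/def2-SVP in the gas phase that comes to -2.7 kcal/mol.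

How far apart do the bonding partners stand at the saddle point? Take C8-C9 to begin with, the bond between the methyl-bearing carbon of the ketenimine unit and the alkene carbon with one hydrogen. The optimised structure has C8-C9 measuring 2.18 Å at the transition state. The forecast of 2.30 Å for C8-C9 came out 0.12 Å too long, which counts as a hit.

Then C2-C4, between the central ketenimine carbon and the alkene carbon with two methyl groups. Here the geometry shows C2-C4 measuring 1.85 Å. The forecast of 1.90 Å for C2-C4 came out 0.05 Å too long, which counts as a hit.

For reference, the closed rings have C8-C9 measuring 1.55 Å at the product end of the path and C2-C4 measuring 1.54 Å.

Distances are one thing, so charges and bond orders come next. By bond order is meant the Wiberg bond order in the IAO basis, by charge the IAO charge, at B3LYP-D3(BJ)/def2-SVP.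

Charges now, for the two atoms of the new C8-C9 bond. The calculation places -0.11 e on C8 at the reactant end of the path and -0.05 e on C8 at the transition state. Its partner has -0.17 e on C9 at the reactant end of the path and -0.07 e on C9 at the transition state.

On to the bonds themselves, starting with the new pair. Computed values are a bond order of 0.26 for C8-C9 and a bond order of 0.53 for C2-C4. The two drawn double bonds stand at a bond order of 1.47 for C8-C4 and a bond order of 1.31 for C2-C9.

How far has each new bond come? C8-C9 has covered 29% of the way to its product bond order, while C2-C4 has covered 57% of the way to its product bond order. Along the path C2-C4 changes before C8-C9, and along the path the bonds change in one stage. On average the two forming bonds stand at 43% of their change in bond order at the transition state. The blind forecast that the transition state would be late does not hold: the saddle point is central.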